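At the reactant end of the path the drawing shows two separate molecules, the azide `C[Si](C)(C)N=[N+]=[N-]` and the alkene `C=CCC#N`, and the change I am reading is `C[Si](C)(C)[N:5]=[N+:4]=[N-:8].N#CC[CH:1]=[CH2:9]>>C[Si](C)(C)[N:5]1[N:4]=[N:8][C@@H:1](CC#N)[CH2:9]1`.

As drawn, from left to right, this step is a 1,3-dipolar cycloaddition of an azide to an alkene.

I start with the labels, as I would with any new substrate. The azide chain runs N5, N4, N8, with the trimethylsilyl group on N5. As drawn, N4 carries the formal plus charge and N8 the formal minus charge. In the alkene, C9 is the plain methylene end and C1 carries the cyanomethyl side chain. Two bonds form, N5-C9 and N8-C1, and they close a ring of five atoms: N5, N4, N8, C1 and C9. In the drawn product C9-C1 drops to a single bond, and N5-N4 drops to a single bond too. The silicon group stays on N5 and the cyano group stays on its side chain, both untouched as drawn. C1 ends up with four different substituents: a hydrogen, the side chain, N8 and C9.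

That much I can read off the paper. What the drawing cannot give me is how high the pass is, where it sits, and how the two new bonds share the work.

For the numbers that come next, unless the sentence names something else, read every energy as electronic energy at B3LYP-D3(BJ)/def2-SVP in the gas phase and every barrier as measured from the complex of the two partners. For the bonds, by bond order is meant the Wiberg bond order in the IAO basis.

Where does the transition state lie on the way from one end to the other? The transition state comes at 48% of the stretch of the path in which the bonds change. The pairs to watch there are N5 with C9 and N8 with C1: at 48% of the stretch of the path in which the bonds change, the electronic energy at B3LYP-D3(BJ)/def2-SVP in the gas phase is 22.8 kcal/mol above the complex of the two partners, with N5-C9 at 2.07 Å (bond order 0.40), N8-C1 at 2.11 Å (0.39). For the step as a whole, the calculation gives a barrier of 22.8 kcal/mol in electronic energy above the complex of the two partners at B3LYP-D3(BJ)/def2-SVP in the gas phase. Beside it stands a barrier of 26.2 kcal/mol in electronic energy above the complex of the two partners at ωB97M-V/def2-TZVP//B3LYP-D3(BJ)/def2-SVP in the gas phase.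

How far have the two forming bonds come at the transition state? The two forming bonds have made 40% of their change in bond order at the transition state, on average: by that measure (under 40% early, over 60% late) it is central; where it lies on the way, in per cent of the stretch, is another measure. Has one of N5-C9 and N8-C1 got further than the other at that point? At the transition state, N5-C9 and N8-C1 are about equally far along.

And along the whole path, do N5-C9 and N8-C1 change together or one after the other? Along the path N5-C9 and N8-C1 change together. At what point of the stretch is each of them half changed? N5-C9 is half changed at 55% of the stretch of the path in which the bonds change, and N8-C1 is half changed at 55% of that stretch. Along the path the bonds change in one stage.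

Next, look again at N5-C9 and N8-C1: at 98% of the stretch of the path in which the bonds change, the electronic energy at B3LYP-D3(BJ)/def2-SVP in the gas phase is 6.6 kcal/mol below the complex of the two partners, with N5-C9 at 1.57 Å (bond order 0.92), N8-C1 at 1.61 Å (0.91).

From the point at 98% of that stretch the energy has 7.3 kcal/mol yet to fall to the minimum at the product end of the path. The step has a reaction energy that comes to -13.9 kcal/mol in electronic energy between the minima at the two ends of the path at B3LYP-D3(BJ)/def2-SVP in the gas phase.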